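What has to happen to the bonds in `C[N+:7]([C-:6](C1CCCC1)[CH:8]=[CH2:5])=[CH2:3]>>C[N:7]1[C:6](C2CCCC2)=[CH:8][CH2:5][CH2:3]1`, and what can be said of its barrier?

The bond to be made is C3-C5, and it joins the methylene end on nitrogen to the terminal carbon of the vinyl group. Three bonds that are already there change order as drawn: N7-C3 drops to a single bond, C8-C5 drops to a single bond, and C6-C8 rises to a double bond.

The step drawn here, read from left to right, is a 1,5-electrocyclisation of a C-vinyl azomethine ylide.

Let us read the reactant from its atoms. It is neutral overall, with a formal positive charge on N7 and a formal negative charge on C6. N7 bears three carbons: a methyl group, which is in none of the bonds that change, the methylene carbon C3, held by a double bond, and C6. C6 also bears three groups: N7, C8 and a cyclopentyl ring. That ring is attached through one of its carbons, and none of its own bonds changes. C8 bears one hydrogen and is double-bonded to C5, which bears two hydrogens. The atoms C3, N7, C6, C8 and C5 thus form an open chain of five, and each end of the chain, C3 and C5, is a carbon with two hydrogens.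

Closing C3-C5 gives a five-membered ring of N7, C6, C8, C5 and C3. The formal charges are gone from the product, C3 and C5 are now neighbouring methylene groups in the ring, and the new double bond C6-C8 stands next to the ring nitrogen N7, with the cyclopentyl ring on C6.

Electronic energies in the gas phase, barriers from the reactant at its lowest located minimum; both levels on geometries from B3LYP-D3(BJ)/def2-SVP. This step's barrier is 9.9 kcal/mol at B3LYP/def2-SVP and 10.4 kcal/mol at B3LYP-D3(BJ)/def2-SVP: it moves by +0.5 kcal/mol. Eight of ten of the 93 steps of its class computed alike show a move between -1.0 kcal/mol and +0.1 kcal/mol, with a median of -0.5 kcal/mol: this step lies over the upper end of that span. A small median move, -0.5 kcal/mol: what counts on a next step of this class computed alike is the allowance, 0.6 kcal/mol around the barrier at B3LYP/def2-SVP with the median added: it held in eight of ten or more of these steps. This step's own sum, 9.4 kcal/mol, misses its barrier at B3LYP-D3(BJ)/def2-SVP by 1.0 kcal/mol: more than the allowance; with nothing added the two barriers lie 0.5 kcal/mol apart; this step is itself among the 93 steps counted.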